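Which bonds have to be made and broken in `N[C:5](=O)[C:7](N)=O.C/[CH:4]=[CH:1]/N>>C[CH:4]([C:5](N)=O)[CH:1](N)[C:7](N)=O`? C1-C7 and C4-C5 form, and C7-C5 breaks. C1-C4 drops to a single bond. The steps of its class are taken from two public data sets and computed anew: those in which the same pattern of bonds between the same elements forms, breaks and changes in order.

What are the two molecules? One is oxamide, in which two carbonyl carbons, C5 and C7, are bonded directly to each other. The other is an open chain of three carbons with a double bond between C1 and C4, a methyl group at one end of that double bond and an amino group at the other. Neither molecule holds a ring, and neither carries a formal charge as drawn.

What sits at the reacting atoms? C5 bears a doubly bonded oxygen and an amino group, and C7 bears the same pair, so each is the carbon of an amide group. C1 bears one hydrogen and the amino group. C4 bears one hydrogen and the methyl group.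

Which carbon meets which? Each alkene carbon takes one amide carbon: C1 bonds to C7, and C4 bonds to C5. As drawn, C5 and C7 carry the same groups, so the two possible pairings give one and the same product. At the saddle point the reacting atoms C1, C4, C5 and C7 form a ring of four atoms.

What is new in the product? It has an amide group at each end of a chain of four carbons, with C5, C4, C1 and C7 in that order. C1 now bears the amino group, a hydrogen and the amide carbon C7. C4 now bears the methyl group, a hydrogen and the amide carbon C5. Each of the two now carries four different groups, and the drawn product leaves their configuration open.

Both barriers are electronic energies in the gas phase, counted from the separated molecules, on geometries from B3LYP-D3(BJ)/def2-SVP. This step's barrier reads 54.2 kcal/mol at M06-2X/def2-TZVP and 53.1 kcal/mol at ωB97M-V/def2-TZVP, a move by -1.1 kcal/mol. For that change the class's median is +0.1 kcal/mol over 189 steps computed alike; eight of ten lie between -1.0 kcal/mol and +1.5 kcal/mol; this step lies under the lower end of that span. Between M06-2X/def2-TZVP and ωB97M-V/def2-TZVP the class's median move is small, +0.1 kcal/mol: on a next step of this class computed alike it is the allowance that counts: 1.4 kcal/mol around the barrier at M06-2X/def2-TZVP with the median added, as in eight of ten or more of these steps. On this step itself 54.2 kcal/mol with the median added gives 54.3 kcal/mol, 1.2 kcal/mol from the 53.1 kcal/mol at ωB97M-V/def2-TZVP: within that allowance; the allowance is the longer of the span's two sides, so a step beyond the span's nearer end can still lie within the allowance; with nothing added the two barriers lie 1.1 kcal/mol apart; this step is one of the 189 steps counted.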